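`C#[C:1][C:5](C)(C)[N:9]=[C:2]=O`

What does the barrier come to for the step that turns this isocyanate into an acyl imine, and what margin do I keep for the next step of its kind?

Start with the ring of atoms in which the bonds change: at the saddle point of this step the reacting atoms C1, C5, N9 and C2 form a ring of four atoms, and the reaction as drawn is `C#[C:1][C:5](C)(C)[N:9]=[C:2]=O>>C#[C:1][C:2](=O)[N:9]=[C:5](C)C`. A carbon-carbon bond forms, a carbon-carbon bond breaks, a carbon-nitrogen single bond becomes a double bond and a carbon-nitrogen double bond becomes a single bond: this step and the other members of its class, steps that start from one molecule, taken from two public data sets and computed anew, share this pattern of bonds. The class takes in which changing bonds share an atom and leaves out all else in a structure; in size the members go up to 10 non-hydrogen atoms.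

Now look at the reactant, a single open-chain isocyanate. Its nitrogen, N9, carries a double bond to C2, and C2 carries a second double bond, to oxygen. The other neighbour of N9 is C5, a carbon with no hydrogen on it. C5 bears two methyl groups and an ethynyl group, and C1 is the inner carbon of that ethynyl group, the one joined to C5. C1 and C2 are linked through C5 and N9 in the reactant.

In this step C1-C5 breaks. The new bond is C1-C2, so the ethynyl group ends up on C2. C5-N9 rises to a double bond and C2-N9 drops to a single bond. The product, an acyl imine, has C2 as a carbonyl carbon that bears the ethynyl group and N9, while C5 bears its two methyl groups and the double bond to N9.

One level throughout, B3LYP-D3(BJ)/def2-SVP, geometries and harmonic frequencies included; 298.15 K, an ideal gas at 1 atm; in this class one molecule passes through the saddle point; each barrier is taken from the minimum at the reactant end of the path. Three terms lead from the electronic barrier to the free energy of activation: zero-point energy, thermal enthalpy, and minus the temperature times the entropy, each as a change. This step's barrier goes from 69.9 kcal/mol in electronic energy to 68.1 kcal/mol in free energy: by -1.8 kcal/mol. Among 139 steps of this class the correction runs from -4.0 kcal/mol to -0.6 kcal/mol in four cases of five, with -2.2 kcal/mol as its median; the step told here lies inside that range. The rule to carry over: electronic barrier less 2.2 kcal/mol gives the barrier in free energy, within 1.8 kcal/mol for at least four in five counted steps. On this step the rule predicts 67.7 kcal/mol, the calculation finds 68.1 kcal/mol, 0.4 kcal/mol away, inside the margin.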